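`C[N+:1](C)([O-:5])[CH2:6]/[CH:4]=[CH:2]/c1ccc(F)cc1`

Take the bonds that have to be made and broken, C2-O5 and C6-N1, and read them from the drawing: `C[N+:1](C)([O-:5])[CH2:6]/[CH:4]=[CH:2]/c1ccc(F)cc1>>C[N:1](C)[O:5][C@H:2](c1ccc(F)cc1)[CH:4]=[CH2:6]`. The step drawn here, read from left to right, is a [2,3]-Meisenheimer rearrangement of an allylic amine oxide. What do you have on the left? The reactant is an amine oxide: N1 carries a formal positive charge and two methyl groups, O5 on N1 carries a formal negative charge, and the fourth substituent of N1 is the methylene carbon C6. From C6 the chain runs to C4, and C4 is double-bonded to C2, with the alkene drawn trans. C2 bears a para-fluorophenyl group and one hydrogen. What happens at the reacting atoms? C2-O5 forms, and C6-N1 breaks. O5 now stands between N1 and C2, and neither N1 nor O5 carries a formal charge. C2-C4 drops to a single bond, and C4-C6 rises to a double bond. C6 is now the methylene end of a vinyl group on C2. In the product, C2 is a stereocentre as drawn, bearing O5, C4, the para-fluorophenyl group and hydrogen. A solvent model enters by single points alone, on the geometries optimised in the gas phase; every barrier here is an electronic energy at B3LYP-D3(BJ)/def2-SVP; each barrier stands above the reactant at its lowest located minimum. This step has a barrier of 9.4 kcal/mol in the gas phase and one of 14.2 kcal/mol in a conductor-like polarizable continuum model of acetonitrile: a change of +4.8 kcal/mol. Across the 45 steps counted in this class, the median shift of the barrier is +4.3 kcal/mol; eight of ten lie between +2.0 kcal/mol and +5.6 kcal/mol; this step belongs to those counted and lies within that span. Turning to a further step of this class, the barrier in the gas phase plus 4.3 kcal/mol serves as the estimate of the one in the conductor-like model of acetonitrile, plus or minus 2.3 kcal/mol, the farthest that the span runs from its median; the margin tells how well the one medium's barrier can stand in for the other's, nothing on the continuum model's accuracy; the margin of this class is larger than half of its median shift (2.3 kcal/mol against 4.3 kcal/mol): in eight of ten counted steps the barrier shifts the same way, by +2.0 kcal/mol at one end and +5.6 kcal/mol at the other. Taking this step as the case, 9.4 kcal/mol plus 4.3 kcal/mol is 13.7 kcal/mol; the calculation in the conductor-like model of acetonitrile gives 14.2 kcal/mol, so that 0.5 kcal/mol lies between the two, inside the margin; with nothing added the gap would be 4.8 kcal/mol. B3LYP-D3(BJ)/def2-SVP puts this step's gas-phase barrier too low: on the same geometries ωB97M-V/def2-TZVP gives 20.5 kcal/mol.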